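`C[CH:1]=[CH2:7].C[C:5](N)=[O:4]`

The ring of four atoms in which the bonds change, C1, C7, C5 and O4 at the saddle point, belongs to the reaction `C[CH:1]=[CH2:7].C[C:5](N)=[O:4]>>C[C:5]1(N)[O:4][CH:1](C)[CH2:7]1`. A carbon-carbon bond forms, a carbon-oxygen bond forms, a carbon-carbon double bond becomes a single bond and a carbon-oxygen double bond becomes a single bond: this pattern the step shares with the other members of its class, steps that start from two molecules, all from a public data set, all recomputed at one level. In the steps of one class the same bonds change and the same ones share an atom; the members have at most 10 non-hydrogen atoms.

One reactant, `C[CH:1]=[CH2:7]`, is propene. Its double bond joins C1 and C7: C1 carries a methyl group and one hydrogen, and C7 is a methylene end with two hydrogens. The other reactant, `C[C:5](N)=[O:4]`, is acetamide. Its carbonyl carbon C5 carries a methyl group and an amino group, and its carbonyl oxygen O4 is bonded to C5 alone. Neither molecule carries a formal charge. Two new bonds join the reactants. The C5-C7 bond forms between the carbonyl carbon and the methylene end of the alkene. The O4-C1 bond forms between the carbonyl oxygen and the alkene carbon that bears the methyl group. C1-C7 drops to a single bond, and C5-O4 drops to a single bond. The product, `C[C:5]1(N)[O:4][CH:1](C)[CH2:7]1`, is an oxetane, a four-membered ring of one oxygen and three carbons. In it, C5 bears the methyl group and the amino group as well as its two ring bonds, C1 bears its methyl group and one hydrogen, and C7 is a ring methylene.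

The two barriers told here count from the separated molecules; in this class two molecules meet at the saddle point; all at B3LYP-D3(BJ)/def2-SVP, geometries and harmonic frequencies too, as ideal gases at 298.15 K and 1 atm each. To reach a free energy of activation the electronic barrier is corrected for zero-point energy, for thermal enthalpy and, through minus the temperature times its change, for entropy. This step's barrier is 56.1 kcal/mol in electronic energy and 70.5 kcal/mol in free energy: a correction of +14.4 kcal/mol. Two molecules become one unit at the saddle point, so free motion turns into vibration: the entropy term alone comes to +14.4 kcal/mol. Four in five of 181 counted steps of the class show a correction from +12.1 kcal/mol to +15.3 kcal/mol, median +13.7 kcal/mol; this step's correction lies inside that range. To estimate a further step of this class, add 13.7 kcal/mol to its electronic barrier and expect to be within 1.6 kcal/mol, as for at least four in five counted steps. The rule's answer for this step is 69.8 kcal/mol, the calculated barrier 70.5 kcal/mol; they part by 0.7 kcal/mol: inside the margin.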